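As drawn in `c1ccc([N-:1][N+:2]#[CH:4])cc1.c1coc(C[C:9]#[CH:5])n1>>c1ccc(-[n:1]2[n:2][cH:4][cH:5][c:9]2Cc2ncco2)cc1`, a phenyl group sits on N1, a hydrogen sits on C4 and another on C5, and a methylene group sits on C9. The first molecule has an open chain of three reacting atoms: N1 is drawn with a formal negative charge, N2 with a formal positive charge, and N2 is joined to N1 by a single bond and to C4 by a triple bond. The second molecule ends in a triple bond between C9 and the terminal carbon C5. Its methylene group links C9 to an oxazole ring, at the ring carbon that stands between the ring oxygen and the ring nitrogen. In the one step drawn, C4-C5 forms between the two hydrogen-bearing carbons, and N1-C9 forms between the phenyl-bearing nitrogen and the methylene-bearing carbon. No bond breaks, and neither C4-N2 nor C5-C9 remains a triple bond. The product contains a new ring of five atoms, made up of N1, N2, C4, C5 and C9, and its drawing carries no formal charges. In this ring N2 bears no substituent, N1 bears the phenyl group, C4 and C5 bear a hydrogen each, and C9 bears the methylene group.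

The numbers of 30 reactions of our own computing, each, as drawn, a 1,3-dipolar cycloaddition of a nitrile imine to an alkyne, stand together on a card (a summary in numbers, counted over reactions of one class) of this reaction's class; all of them pair a nitrile imine with a terminal alkyne; for each the path counted is the one that bonds the substituted carbon of the alkyne to the nitrogen end of the dipole. The level is ωB97M-V/def2-TZVP//B3LYP-D3(BJ)/def2-SVP in the gas phase, the energies are electronic, and a barrier counts from the separated molecules. With 6.0 kcal/mol as their median, eight of ten of the card's barriers fall between 1.4 kcal/mol and 8.8 kcal/mol. With each member left out in turn, the median of the others misses its barrier by 2.5 kcal/mol on the mean and comes within two kcal/mol for 47% of them. The other members' median gives this reaction 6.0 kcal/mol. This reaction's own calculation finds a barrier of 6.0 kcal/mol. Against the card's middle eight tenths this barrier lies inside the span. The estimate came out exactly right, to the tenth; the card's mean error is 2.5 kcal/mol. At the saddle point, the card has C4-C5 between 2.24 Å and 2.35 Å in eight of ten reactions and estimates 2.30 Å; calculated: 2.24 Å; the card has N1-C9 between 2.45 Å and 2.70 Å in eight of ten reactions and estimates 2.61 Å; calculated: 2.63 Å.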